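At the reactant end of the path stands the open chain `[H]/[N:9]=[C:7](O)\[CH:6]=[C:5](\O)[C-:2]=[NH2+:3]`. Its backbone runs from the imine nitrogen N9 through C7, C6 and C5 to C2, and C2 carries the terminal nitrogen N3. As drawn, N9 bears one hydrogen and is doubly bonded to C7, which also holds a hydroxyl group. C6 bears one hydrogen and is doubly bonded to C5, the carbon of the second hydroxyl group. C2 is written with a negative formal charge and N3 with a positive one, the two being joined by a double bond. The product is `O[c:7]1[nH:9][c:2]([NH2:3])[c:5](O)[cH:6]1`, a ring of five atoms made up of N9, C7, C6, C5 and C2, with N3 left outside the ring as an amino group.

Reading the two drawings against each other gives the list of changes. The two ends of the chain are joined, so a ring closes: N9-C2 forms, and it is the only bond that is new. No bond of the chain breaks. The remaining five changes are shifts of bond order along the backbone. C2-N3 drops to a single bond. The bonds N9-C7, C7-C6, C5-C6 and C2-C5 all become ring bonds of the product. The reacting atoms form a ring of five atoms in the transition state as well.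

Several things are open. How long is the contact between N9 and C2 where the bond changes set in, and what does the energy amount to there? Where on the path does the transition state lie? How high is the barrier? Does the ring close in one stage or in several?

Two conventions are needed for the answers. For the energies, the level is B3LYP-D3(BJ)/def2-SVP in the gas phase and the energies are given in electronic energy, unless something else is named; a barrier is counted from the minimum at the reactant end of the path. For the bonds, the bond orders are of Wiberg's kind, in the IAO basis.

The thing to look at in the molecule is the gap between the chain ends N9 and C2. The calculation places the opening of the stretch as follows: 1% into the stretch of the path in which the bonds change, the electronic energy at B3LYP-D3(BJ)/def2-SVP in the gas phase stands at 9.6 kcal/mol above the minimum at the reactant end of the path; N9-C2 is 2.59 Å long (bond order 0.10).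

The next matter is the position of the saddle point. According to the calculation, the transition state lies at 31% of the stretch of the path in which the bonds change. Judged by how far the bond changes have come, the transition state is early. The climb to it comes out of the calculation as a barrier of 13.5 kcal/mol in electronic energy above the minimum at the reactant end of the path at B3LYP-D3(BJ)/def2-SVP in the gas phase. On the same geometries the calculation gives a barrier of 15.2 kcal/mol in electronic energy above the minimum at the reactant end of the path at ωB97M-V/def2-TZVP//B3LYP-D3(BJ)/def2-SVP in the gas phase.

Beyond the saddle point the same contact remains the one to watch, now with the question of how far the new bond has come. By the calculated bond orders, N9-C2 reaches half of its change at 48% of the stretch of the path in which the bonds change. A point of the path lies close to that mark: 51% into the stretch of the path in which the bonds change, the electronic energy at B3LYP-D3(BJ)/def2-SVP in the gas phase stands at 8.4 kcal/mol above the minimum at the reactant end of the path; N9-C2 is 1.92 Å long (bond order 0.62).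

There remains the question of stages, and the calculation finds that the path has a single stage.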